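Which groups sit on the reacting atoms of `CC(=O)[C:6]#[N+:7][O-:9].C[C:4]#[C:3]c1ccoc1>>CC(=O)[c:6]1[n:7][o:9][c:4](C)[c:3]1-c1ccoc1`? The step drawn here, read from left to right, is a 1,3-dipolar cycloaddition of a nitrile oxide to an alkyne. In the nitrile oxide `CC(=O)[C:6]#[N+:7][O-:9]`, C6 bears an acetyl group and is triply bonded to N7, which carries the positive charge and is joined to O9, the negatively charged end. In the alkyne `C[C:4]#[C:3]c1ccoc1`, C4 bears a methyl group and C3 bears a furan ring, attached through a ring carbon that has no bond to the ring oxygen.

Which bonds change between these atoms? C6-C3 forms, linking the carbon end of the nitrile oxide to the furan-bearing alkyne carbon. O9-C4 forms, linking the oxygen end to the methyl-bearing alkyne carbon. C6-N7 and C3-C4, each drawn triple in its reactant, are no longer triple bonds in the product.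

What is new in the product `CC(=O)[c:6]1[n:7][o:9][c:4](C)[c:3]1-c1ccoc1`? It contains a five-membered isoxazole ring made up of C6, N7, O9, C4 and C3. C6 now holds the acetyl group as a ring substituent, C4 the methyl group and C3 the furan ring.

Both barriers are electronic energies in the gas phase, counted from the separated molecules, on geometries from B3LYP-D3(BJ)/def2-SVP. Between M06-2X/def2-TZVP and ωB97M-V/def2-TZVP this step's barrier moves by -3.3 kcal/mol: from 19.2 kcal/mol to 15.9 kcal/mol. In its class, 138 steps computed alike, the same change comes to -3.0 kcal/mol in the median and to between -3.8 kcal/mol and -1.6 kcal/mol in eight of ten: this step lies inside that span. In eight of ten or more of these steps the class's median, added to the barrier at M06-2X/def2-TZVP, gave the barrier at ωB97M-V/def2-TZVP to within 1.4 kcal/mol: on a next step of the class computed alike allow for that much. Taken as it is, this step's barrier at M06-2X/def2-TZVP misses the one at ωB97M-V/def2-TZVP by 3.3 kcal/mol; with the median added the sum reads 16.2 kcal/mol and misses by 0.3 kcal/mol: within the allowance. This step is not among the 138 steps counted.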